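Take the reactant as drawn, `CN(C)C(=O)[C@H]1C[C@H:2]2[CH:4]=[N:8][C@@H:7]1[N:5]=[N:3]2`, and look at what sits on and next to C2 and C7. You see a bicyclic skeleton with these two carbons at the bridgeheads, each bearing one hydrogen, and three bridges of two atoms each running between them. One bridge is N3 and N5, joined by a double bond. Another is C4 and N8, also joined by a double bond, with C4 on C2 and N8 on C7. The remaining bridge has no double bond: a methylene group stands on C2, and on C7 stands a ring carbon that carries the dimethylamide group. So the dimethylamide group is one atom removed from C7, and the methylene group is the direct neighbour of C2. Any two bridges, with the two bridgeheads, make a six-membered ring.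

Now the reaction as drawn: `CN(C)C(=O)[C@H]1C[C@H:2]2[CH:4]=[N:8][C@@H:7]1[N:5]=[N:3]2>>CN(C)C(=O)[C@H]1C[CH:2]=[CH:4][N:8]=[CH:7]1.[N:3]#[N:5]`. What has to change? Count the bonds. Two bonds break and none forms. C2-N3 breaks. N5-C7 breaks. That frees the whole nitrogen bridge, and N3-N5 rises to a triple bond: the small product is dinitrogen, `N#N`.

What remains? One six-membered ring, `CN(C)C(=O)[C@@H]1[CH:7]=[N:8][CH:4]=[CH:2]C1`, made of C2, C4, N8, C7, the amide-bearing carbon and the methylene carbon. In it C2-C4 rises to a double bond, C7-N8 rises to a double bond, and N8-C4 drops to a single bond. Walk along the chain from C2 to C7 and you read double, single, double. The dimethylamide group stays on its carbon, and neither that carbon nor the methylene group appears in any of these bond changes.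

How high is the saddle point between the two ends?

Energies are electronic, at B3LYP-D3(BJ)/def2-SVP; the barrier is counted from the minimum at the reactant end of the path; each number in a solvent rests on single points at the gas-phase geometries and is set against the gas phase; 0.5 kcal/mol or less counts as about the same. The calculation gives this step a barrier of 8.0 kcal/mol in the gas phase. In the conductor-like model acetonitrile raises the barrier by 1.7 kcal/mol and toluene raises it by 1.0 kcal/mol. In SMD acetonitrile raises the barrier by 2.3 kcal/mol and toluene raises it by 1.2 kcal/mol. Between the conductor-like model and SMD the barrier differs most for acetonitrile: by 0.6 kcal/mol, SMD's being the higher. Charges are IAO charges. The labelled atoms are the bridgeheads C2 and C7, N3 and N5 of the nitrogen bridge, and C4 and N8 of the other bridge with a double bond: C2-N3 breaks, N5-C7 breaks, C2-C4 rises to a double bond, C7-N8 rises to a double bond, N3-N5 rises to a triple bond and N8-C4 drops to a single bond. Signs aside, the labelled atoms bear about as much charge at the transition state as at the reactant end of the path. Take 100 steps computed alike whose labelled atoms bear about as much charge, signs aside, at the transition state: acetonitrile in the conductor-like model lowers the barrier in 51 of them, leaves it about the same in 33 and raises it in 16; this step is among the 16 with the higher barrier; in SMD acetonitrile raises this step's barrier.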